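What can be read off the drawing alone? The reactant is `CC(C)(C)/[N:2]=[N:5]\[C:8](=O)[NH:3]N`. N2 carries a tert-butyl group and is doubly bonded to N5. N5 is singly bonded to the carbonyl carbon C8. C8 in turn bears N3, a nitrogen with one hydrogen and a terminal amino group. The product is `CC(C)(C)[N:2]([N:5]=[C:8]=O)[NH:3]N`. In it N3 sits on N2, and N5 and C8 belong to an isocyanate group.

Which bonds have to change between the two drawings? N3-N2 forms. N3-C8 breaks. N2-N5 drops to a single bond. C8-N5 rises to a double bond. The four reacting atoms N2, N5, C8 and N3 make a four-membered ring at the saddle point.

What would one say with the structures alone in hand? The forecaster reasoned that a four-membered ring aligns the electron reorganisation poorly. It reasoned that the lone pair of N3 and the shifting double bond would not point the same way. The forecaster thought that the bond from N3 to the carbonyl carbon would have amide-like double-bond character and should resist cleavage. It thought that the amino group on N3 would make this nitrogen a poorer nucleophile, which is probably mistaken, since an adjacent amino group usually makes a nitrogen more nucleophilic (the alpha effect). The forecaster concluded that the barrier should be high. For the geometry it expected the breaking bond to be much stretched and expected the new nitrogen-nitrogen bond to be still long. The forecaster argued that the amide-like bond would have to loosen before the new bond could gain strength, so that cleavage should be further along than formation.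

What must be known next is the geometry of the saddle point. The calculation gives N3-N2 at 1.96 Å and N3-C8 at 1.64 Å at the transition state. On the forming bond: the forecast of 1.80 Å for N3-N2 came out 0.16 Å too short. On the breaking bond: the forecast of 1.85 Å for N3-C8 came out 0.21 Å too long.

Lengths of two different kinds of bond are awkward to set side by side. What else can be asked? A word on definitions: the charges are IAO charges and the bond orders are of Wiberg's kind, in the IAO basis, at B3LYP-D3(BJ)/def2-SVP on the data set's geometries. On how far each has come: N3-N2 stands at 50% of its change in bond order at the transition state, and N3-C8 stands at 39% of its change in bond order. On the two changing bonds: the blind forecast that N3-C8 would be further along than N3-N2 at the transition state has the numbers leaning against it: they put N3-N2 ahead, though not by enough on every measure for a firm call. What of the two bonds that stay drawn on both sides? The calculation gives a bond order of 1.26 for N2-N5 at the transition state and a bond order of 1.43 for C8-N5. Which side does the saddle point look like? By the calculation, on average the two forming and breaking bonds stand at 44% of their change in bond order, and this is a central transition state.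

Only now the energies, and a sceptic asks what exactly each of them is. By convention, unless something else is named, an energy here is an electronic energy at B3LYP-D3/TZVP in the gas phase, and a barrier is counted from the reactant as the data set optimised it on its own. Bond orders and charges are ours, at B3LYP-D3(BJ)/def2-SVP on the geometries of the RGD1 data set; the energies are that set's own, at B3LYP-D3/TZVP; the set assigned the saddle point to this reaction with a trained classifier, and it reports no path followed from it at a DFT level. How high is the climb? The calculation gives a 50.7 kcal/mol barrier in electronic energy at B3LYP-D3/TZVP in the gas phase (above the reactant as the data set optimised it on its own). On the barrier: the blind forecast of 38.0 kcal/mol for the barrier in electronic energy at B3LYP-D3/TZVP in the gas phase (above the reactant as the data set optimised it on its own) came out 12.7 kcal/mol too low. How do the two sides compare? The calculation gives a reaction energy of 17.0 kcal/mol in electronic energy at B3LYP-D3/TZVP in the gas phase (between the molecules of the two sides, each as the data set optimised it on its own). And the way back? The calculation gives a reverse barrier in electronic energy at B3LYP-D3/TZVP in the gas phase (above the product as the data set optimised it on its own) that comes to 33.7 kcal/mol.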